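On seeing `C=CC=O` and `NN`, the forecaster pictured a formyl group handed from carbon to nitrogen in exchange for a hydrogen. What do the drawn structures themselves say? In `C=[CH:9][CH:6]=O.N[NH2:4]>>C=[CH2:9].N[NH:4][CH:6]=O`, N4-C6 forms and H4-C9 forms. C6-C9 breaks and N4-H4 breaks. The four reacting atoms N4, H4, C9 and C6 make a ring of four at the transition state, and the products are `C=C` and `NNC=O`.

What has to be known to guess a barrier from that alone? The forecaster reasoned that a four-membered ring with a bridging hydrogen would give poor overlap for the hydrogen transfer. It reasoned that the carbon-carbon bond would have to be largely given up while the bond from nitrogen to the carbonyl carbon was still weak. The forecaster thought the carbonyl oxygen would make the carbonyl carbon a better target for the nitrogen lone pair. The forecaster held that the second nitrogen of the hydrazine would sharpen the attacking one, and that both effects would take something off the cost. The barrier was nevertheless expected to stay high. For the geometry, the forecaster expected a partly made bond from nitrogen to the carbonyl carbon and a stretched bond from nitrogen to hydrogen. For the position, the forecaster judged that a strongly energy-releasing reaction should be weighed against a carbon-carbon cleavage that would come late, and it concluded that the transition state would be central.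

Now the calculation, geometry to begin with. Where do the four ring atoms stand? The saddle point shows 1.45 Å for H4-C9 and 1.60 Å for N4-C6 and 1.25 Å for N4-H4 and 1.98 Å for C6-C9 at the transition state.

Distances alone do not say how much bonding is left, and a bond measure has to be defined: bond orders are Wiberg bond orders in the IAO basis and charges are IAO charges, at B3LYP-D3(BJ)/def2-SVP on the data set's geometries. By that measure the calculation gives N4-C6 with a bond order of 0.76 at the transition state and H4-C9 with a bond order of 0.34. For the two breaking bonds, the bond order of N4-H4 at the transition state, 0.47, and that of C6-C9, 0.45, are about the same. How far has each bond come? For the forming pair, N4-C6 has made 61% of its change in bond order at the transition state, and H4-C9 has made 36% of its change in bond order. For the breaking pair, C6-C9 has made 58% of its change in bond order, and N4-H4 has made 50% of its change in bond order. Over the whole ring, on average the four forming and breaking bonds stand at 51% of their change in bond order. And how is charge spread over the ring? The calculation gives a charge of 0.28 e on C6 and a charge of -0.36 e on C9.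

Before any energy can be read, its convention must be fixed: the level is B3LYP-D3/TZVP in the gas phase and the energies are given in electronic energy, unless something else is named; a barrier is counted from the separate reactants, each as the data set optimised it on its own. The energies are the RGD1 data set's own, at B3LYP-D3/TZVP; the set assigned the saddle point to this reaction with a trained classifier and reports no path followed from it at a DFT level; bond orders and charges are ours, at B3LYP-D3(BJ)/def2-SVP on the data set's geometries. How high is the saddle point? The calculation gives a 57.8 kcal/mol barrier in electronic energy at B3LYP-D3/TZVP in the gas phase (above the separate reactants, each as the data set optimised it on its own). What does the exchange yield overall? The calculation gives a reaction energy of -14.4 kcal/mol in electronic energy at B3LYP-D3/TZVP in the gas phase (between the molecules of the two sides, each as the data set optimised it on its own). For the way back, the calculation gives a reverse barrier of 72.1 kcal/mol in electronic energy at B3LYP-D3/TZVP in the gas phase (above the separate products, each as the data set optimised it on its own).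

That leaves the guesses, item by item. On the height: the blind forecast of 55.0 kcal/mol for the barrier in electronic energy at B3LYP-D3/TZVP in the gas phase (above the separate reactants, each as the data set optimised it on its own) came out 2.8 kcal/mol too low. On the new bond to nitrogen: the blind forecast of 1.85 Å for N4-C6 at the transition state came out 0.25 Å too long. On the bond that gives up the hydrogen: the forecast of 1.35 Å for N4-H4 came out 0.10 Å too long, which counts as a hit. On where the saddle point lies: the blind forecast that the transition state would be central holds: the saddle point is central.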